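Bonds to make and break here, read off the labels: `N[C:6](O)([CH:2]=[CH2:5])[NH2:1]>>N[C@:6]1(O)[CH2:5][C@H:2]1[NH2:1]`. Sorted by what happens to the bonds, this step stands with steps that start from one molecule, from two public data sets, recomputed alike, in which likewise a carbon-carbon bond forms, a carbon-nitrogen bond forms, a carbon-nitrogen bond breaks and a carbon-carbon double bond becomes a single bond. Of a structure only the changing bonds, and which of them have an atom in common, decide on membership; 10 non-hydrogen atoms is the largest member's size.

To make: C6-C5 and N1-C2. To break: C6-N1. On top of those, the double bond C2-C5 drops to a single bond. The reactant is one small open-chain molecule of six non-hydrogen atoms, with no ring anywhere. Its C6 is a saturated carbon carrying four groups: the amino nitrogen N1, a second amino group with no label, a hydroxyl group, and the vinyl group, attached through C2. In that vinyl group C2 is the inner carbon, with one hydrogen, and C5 is the methylene end. N1 bears two hydrogens and is bonded to C6 alone. At the saddle point the reacting atoms form a ring of four atoms. The product is a cyclopropane, a three-membered carbon ring of C6, C2 and C5, with stereocentres drawn at C6 and C2. C6 now bears the unlabelled amino group and the hydroxyl group outside the ring, C2 bears N1 and one hydrogen, and C5 is a ring methylene. Note for later: the two amino groups start on one carbon and end on neighbouring ring carbons.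

On geometries from B3LYP-D3(BJ)/def2-SVP throughout: electronic energies in the gas phase, with barriers from the minimum at the reactant end of the path. Between B3LYP/def2-SVP and B3LYP-D3(BJ)/def2-SVP this step's barrier moves by +0.3 kcal/mol: from 78.7 kcal/mol to 79.0 kcal/mol. The 182 steps of its class computed alike show -0.7 kcal/mol in the median for that change, eight of ten between -1.8 kcal/mol and +0.2 kcal/mol: this step lies over the upper end of that span. The class moves by -0.7 kcal/mol in the median, by less than its allowance; on a single step the median may help or not; for a next step computed alike expect the barrier at B3LYP-D3(BJ)/def2-SVP within 1.1 kcal/mol of its barrier at B3LYP/def2-SVP plus the class's median: in the class itself that held for eight of ten or more of the steps. For this step the sum of 78.7 kcal/mol and the median is 78.0 kcal/mol; the barrier at B3LYP-D3(BJ)/def2-SVP is 79.0 kcal/mol, 1.0 kcal/mol away, within the allowance; without the median the distance is 0.3 kcal/mol; for this one step adding the median widens the miss; that allowance is the span's longer side from the median: a step can lie beyond the end nearer the median and within the allowance. The 182 steps counted include this step.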